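`c1csc(-c2noc(-c3cc[c:4]([I:1])cc3)n2)c1.[Cu:2]<-1([N:3]2CCCC2=O)<-[n]2ccc(cc2-c2cc(cc[n]12)C(C)(C)C)C(C)(C)C`

What sits next to Cu2? I write the step out, a copper amide complex meeting an aryl iodide: `c1csc(-c2noc(-c3cc[c:4]([I:1])cc3)n2)c1.[Cu:2]<-1([N:3]2CCCC2=O)<-[n]2ccc(cc2-c2cc(cc[n]12)C(C)(C)C)C(C)(C)C>>[Cu:2]<-1([I:1])([N:3]2CCCC2=O)([c:4]2ccc(-c3onc(-c4cccs4)n3)cc2)<-[n]2ccc(cc2-c2[n]1ccc(c2)C(C)(C)C)C(C)(C)C`. The ligands of Cu2 at the start include di-tert-butylbipyridine and a deprotonated pyrrolidinone. I check the labels one by one. N3 sits in a ring, with a carbonyl on the carbon beside it. The pyridine rings carry the tert-butyl groups. I move to the other partner. I1 sits on C4 of a benzene ring. The para carbon of that ring carries an oxadiazole, and the oxadiazole carries a thiophene. Now I name the step. As drawn, the step is an oxidative addition of an aryl halide to a neutral copper complex. In the drawing Cu2-C4 and Cu2-I1 form, and C4-I1 breaks. I note where my numbers will come from. A neural network potential named OrbMol v2 provided the coordinates and energies. Now the setting. The two drawn molecules lie together as one complex at the start. The aryl halide is not yet bound to Cu2 at the start, and its approach is part of the climb. The complex was taken as a singlet throughout.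

The forecaster saw the structures, the type of step, the method and a remark on the start, and no number. The forecaster read the metal as an electron-rich centre, fed by the neutral bipyridine and the anionic amide. It noted that the carbonyl pulled some charge away from the amide, while the tert-butyl groups enriched the bipyridine a little. It took the complex for a reasonably good nucleophile that still paid dearly to part with electrons, its d electrons being tightly held. It saw a weak C4-I1 bond and reckoned that the electron-withdrawing oxadiazole helped the metal's attack at C4, while the dispersion stabilisation of the bound start had to be paid back. It judged that the new bonds to Cu2 only partly repaid the broken bond and the promotion of the metal, leaving a crowded product mildly uphill. It added that the gas phase offered no help to polarised structures. It pictured a three-centred, fairly late saddle point, with Cu2-C4 almost formed and C4-I1 clearly stretched.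

Now I open the calculation. OrbMol v2 approximates ωB97M-V/def2-TZVPD; a small network trained at this level on like steps corrected the electronic energies. Zero-point energy is left out of the electronic energies. The scale is gas-phase electronic energy, from the starting minimum, save where noted. I get a 28.9 kcal/mol barrier in electronic energy. The start is one located arrangement of the partners, in one conformer, which need not be the lowest. I hold this against the forecast. The guess for the barrier in electronic energy, 25.0 kcal/mol, proved 3.9 kcal/mol too low. Now the end of the step. The step ends 23.2 kcal/mol above its start in electronic energy. For end minus start in electronic energy the forecast was 7.0 kcal/mol, 16.2 kcal/mol too low. I also note 5.7 kcal/mol in electronic energy for the reverse step. Then I add a free energy barrier of 27.2 kcal/mol at 298 K and one atmosphere (low modes treated after Grimme). In free energy at 298 K the end lies at 20.5 kcal/mol against the start. Thermal terms stem from the uncorrected potential. I go on to the lengths. At the start C4-I1 is 2.09 Å, at the saddle point 2.40 Å, at the end 3.04 Å. The guess of 2.40 Å for C4-I1 in the transition state met the computed value. At the saddle point Cu2-C4 is 2.06 Å, at the end 1.90 Å. The guess for Cu2-C4 in the transition structure, 1.98 Å, came out 0.08 Å too short. At the saddle point Cu2-I1 is 2.54 Å, at the end 2.49 Å. Now the angles at the metal. The angle C4-Cu2-I1 is 62° at the saddle point and 87° at the end. At the transition state the angle N3-Cu2-C4 is 93°, at the end 84°. Last, the amide. Cu2-N3 goes from 1.97 Å at the transition state to 1.90 Å at the end. Only this one step of the cycle was calculated. One nitrogen of the chelating ligand is held only loosely by copper once this step has ended.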